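The reactant `F/[CH:7]=[CH:1]/[O:2][CH2:6][CH:9]=[CH2:5]` is an ether. On one side of O2 sits a vinyl unit, C1 and C7, with fluorine on C7. On the other side sits an allyl unit: the methylene C6 is bonded to O2, then comes C9, then the terminal methylene C5. The product `F[C@H:7]([CH2:5][CH:9]=[CH2:6])[CH:1]=[O:2]` is an aldehyde in which C7 still carries the fluorine and now also carries the allyl chain.

Comparing the two drawings tells which bonds are involved. C7-C5 forms. O2-C6 breaks. C1-O2 rises to a double bond, and so does C6-C9. C7-C1 drops to a single bond, and so does C9-C5. The whole change reads `F/[CH:7]=[CH:1]/[O:2][CH2:6][CH:9]=[CH2:5]>>F[C@H:7]([CH2:5][CH:9]=[CH2:6])[CH:1]=[O:2]`. The six reacting atoms C7, C1, O2, C6, C9 and C5 make up a ring of six atoms at the transition state, and its shape in the calculation is a boat.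

Several things are open. How high is the barrier? Where on the path does the transition state lie? Do C7-C5 and O2-C6 change at one time, or one after the other?

Two conventions are needed for following the path. For the energies, the level is B3LYP-D3(BJ)/def2-SVP in the gas phase and the energies are given in electronic energy, unless something else is named; a barrier is counted from the minimum at the reactant end of the path. For the bonds, by bond order is meant the Wiberg bond order in the IAO basis, by charge the IAO charge.

The place to begin is the reactant end of the stretch, and the things to look at there are the gap between the two carbon ends C7 and C5 and the ether bond O2-C6. In the computed path, 4% into the stretch of the path in which the bonds change, the electronic energy at B3LYP-D3(BJ)/def2-SVP in the gas phase stands at 16.3 kcal/mol above the minimum at the reactant end of the path; C7-C5 is 2.74 Å long (bond order 0.03), O2-C6 is 1.52 Å long (0.85).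

How high is the top of the path? The calculation finds a barrier in electronic energy above the minimum at the reactant end of the path at B3LYP-D3(BJ)/def2-SVP in the gas phase that comes to 28.2 kcal/mol. A single-point energy on the same geometries yields a barrier in electronic energy above the minimum at the reactant end of the path at ωB97M-V/def2-TZVP//B3LYP-D3(BJ)/def2-SVP in the gas phase that comes to 34.5 kcal/mol.

Where does this top lie? According to the path, the transition state comes at 40% of the stretch of the path in which the bonds change. What do the two bonds look like at that place? There, 40% into the stretch of the path in which the bonds change, the electronic energy at B3LYP-D3(BJ)/def2-SVP in the gas phase stands at 28.2 kcal/mol above the minimum at the reactant end of the path; C7-C5 is 2.46 Å long (bond order 0.26), O2-C6 is 1.99 Å long (0.38).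

Beyond the top, the same two distances remain the ones to watch, now on the product side, where the fluorine-bearing C7 meets C5 and the oxygen parts from C6. On that side, 75% into that stretch the energy stands at 15.2 kcal/mol; C7-C5 is 2.01 Å long (bond order 0.70), O2-C6 is 2.34 Å long (0.07).

That leaves the question of sequence for the bond that forms and the bond that breaks. Each has a midpoint of its own change on the path: O2-C6 is half changed at 33% of the stretch of the path in which the bonds change, and C7-C5 is half changed at 58% of that stretch. As for the sequence itself, along the path O2-C6 changes before C7-C5.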